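In `c1ccc([C:5]#[N+:1][S-:7])cc1.CS[C:3]#[CH:4]>>CS[c:3]1[c:5](-c2ccccc2)[n:1][s:7][cH:4]1` the bonds to make are C5-C3 and S7-C4, and no bond is drawn as breaking. On the left, `[S-:7][N+:1]#[C:5]c1ccccc1` has the phenyl group on C5, a triple bond from C5 to N1, and S7 on N1, with the formal plus charge on N1 and the formal minus charge on S7. Its partner `[CH:4]#[C:3]SC` has a triple bond between C3 and C4, with the methylthio group on C3 and a hydrogen on C4. On the right, C3, C5, N1, S7 and C4 make up a ring of five atoms, neutral as drawn, with the phenyl group still on C5 and the methylthio group still on C3. C5-N1 and C3-C4, drawn triple on the left, are ring bonds there.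

As drawn, from left to right, this step is a 1,3-dipolar cycloaddition of a nitrile sulfide to an alkyne.

Note on the geometries: the saddle point and the minima on both sides were optimised at B3LYP-D3(BJ)/def2-SVP, and every other level in these notes is a single point on those geometries. Open for me: how high is the barrier at that level, how far does it differ at each single point, and how far does the reaction energy differ? The level is B3LYP-D3(BJ)/def2-SVP in the gas phase, the energies are given in electronic energy and a barrier is counted from the separated molecules, unless something else is named.

Shifts come first, taken one single point at a time, each counted from the geometry's own level. Going from B3LYP-D3(BJ)/def2-SVP to M06-2X/6-311+G(d,p)//B3LYP-D3(BJ)/def2-SVP, in electronic energy in the gas phase, raises the barrier, counted from the separated molecules, by 4.5 kcal/mol. The other two level names share a stem and stay side by side in these notes. For the second single point, going from B3LYP-D3(BJ)/def2-SVP to ωB97M-V/def2-TZVP//B3LYP-D3(BJ)/def2-SVP, in electronic energy in the gas phase, raises the barrier, counted from the separated molecules, by 3.4 kcal/mol. For the third, going from B3LYP-D3(BJ)/def2-SVP to ωB97X-D/def2-TZVP//B3LYP-D3(BJ)/def2-SVP, in electronic energy in the gas phase, raises the barrier, counted from the separated molecules, by 6.4 kcal/mol.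

Only now the barriers themselves, in the same order of levels, with the geometry's own level in front as the starting value. The starting value is a barrier of 6.0 kcal/mol in electronic energy above the separated molecules at B3LYP-D3(BJ)/def2-SVP in the gas phase. The first single point has a barrier of 10.5 kcal/mol in electronic energy above the separated molecules at M06-2X/6-311+G(d,p)//B3LYP-D3(BJ)/def2-SVP in the gas phase. Next comes a barrier of 9.4 kcal/mol in electronic energy above the separated molecules at ωB97M-V/def2-TZVP//B3LYP-D3(BJ)/def2-SVP in the gas phase. The third single point has a barrier of 12.4 kcal/mol in electronic energy above the separated molecules at ωB97X-D/def2-TZVP//B3LYP-D3(BJ)/def2-SVP in the gas phase.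

Now the reaction energies, same order of levels again. The starting value here is a reaction energy that comes to -78.6 kcal/mol in electronic energy between the separate, relaxed molecules of the two sides at B3LYP-D3(BJ)/def2-SVP in the gas phase. The first single point has a reaction energy that comes to -77.6 kcal/mol in electronic energy between the separate, relaxed molecules of the two sides at M06-2X/6-311+G(d,p)//B3LYP-D3(BJ)/def2-SVP in the gas phase. The second shows a reaction energy that comes to -84.7 kcal/mol in electronic energy between the separate, relaxed molecules of the two sides at ωB97M-V/def2-TZVP//B3LYP-D3(BJ)/def2-SVP in the gas phase. The third closes these notes with a reaction energy that comes to -81.9 kcal/mol in electronic energy between the separate, relaxed molecules of the two sides at ωB97X-D/def2-TZVP//B3LYP-D3(BJ)/def2-SVP in the gas phase.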